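`C/[CH:5]=[N:9]\[C@@H:3](N)[N:8](C)C`

The ring of atoms in which the bonds change holds four atoms at the saddle point, C3, N9, C5 and N8, and they belong to the step `C/[CH:5]=[N:9]\[C@@H:3](N)[N:8](C)C>>C[C@H:5](/[N:9]=[CH:3]/N)[N:8](C)C`. In this step a carbon-nitrogen bond forms, a carbon-nitrogen bond breaks, a carbon-nitrogen single bond becomes a double bond and a carbon-nitrogen double bond becomes a single bond; the steps of its class, steps that start from one molecule, taken from a public data set and computed anew, all share this pattern of bonds between the same elements. Of a structure only the changing bonds, and which of them have an atom in common, decide on membership; 10 non-hydrogen atoms is the largest member's size. The reactant is an open-chain imine. Its double bond joins C5 to N9. C5 carries a methyl group and one hydrogen. N9 carries no hydrogen and has a single bond to C3. C3 is a stereocentre with four different neighbours: one hydrogen, an amino group, N9 and N8. Three of the four are nitrogen atoms. N8 is the nitrogen of a dimethylamino group and bears no hydrogen. Neither molecule carries a formal charge. The new bond N8-C5 forms and C3-N8 breaks. C5-N9 drops to a single bond and C3-N9 rises to a double bond. In the product, also an open-chain molecule, the stereocentre is C5, which bears the methyl group, one hydrogen, N8 and N9. C3 now bears one hydrogen, the amino group and its new double bond to N9. In this class one molecule passes through the saddle point; level, geometries and harmonic frequencies: B3LYP-D3(BJ)/def2-SVP, gas phase; both barriers count from the minimum at the reactant end of the path. No vibration is ever at rest; what all of them keep at absolute zero is the zero-point energy, and its change enters the barrier. This step has an electronic barrier of 47.6 kcal/mol; with zero-point energy it stands at 46.4 kcal/mol: a correction of -1.2 kcal/mol. In the 99 steps counted for this class the median correction is -1.6 kcal/mol, four in five from -2.5 kcal/mol to -0.8 kcal/mol; this step's correction lies inside that range. For a further step of the class: its electronic barrier less 1.6 kcal/mol, margin 0.9 kcal/mol: enough in at least four of five counted steps. Here: 47.6 kcal/mol less 1.6 kcal/mol leaves 46.0 kcal/mol, against 46.4 kcal/mol computed: 0.4 kcal/mol apart, inside the margin.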